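`Fc1cccc([C:5]#[N+:6][O-:8])c1.C[C:1]#[C:9]Br>>C[c:1]1[c:5](-c2cccc(F)c2)[n:6][o:8][c:9]1Br`

`CC[C:5]#[N+:6][O-:8].C[C:1]#[C:9]Br>>CC[c:5]1[n:6][o:8][c:9](Br)[c:1]1C`

One class holds both reactions shown: taken from left to right as drawn, either one is a 1,3-dipolar cycloaddition of a nitrile oxide to an alkyne.

Swap one group on C5 and you pass from the 3-fluorophenyl member to the ethyl member: a 3-fluorophenyl ring in the one, an ethyl group in the other. On the left-hand side of each reaction stand two molecules. One is the nitrile oxide, with a triple bond C5-N6, a single bond N6-O8, a positive formal charge on N6 and a negative one on O8. The other, the same in both members, is an alkyne: C1 carries a methyl group, C9 carries a bromine, and a triple bond joins them. On the right-hand side stands one molecule, a five-membered ring of C1, C5, N6, O8 and C9 with no formal charges. Two new bonds close that ring: C5-C1 forms, and O8-C9 forms. No bond breaks as drawn. C5-N6 drops to a double bond, and C1-C9 drops to a double bond too. The changed group is attached directly to C5, an atom whose bonds change, on both sides. In the 3-fluorophenyl member a ring carbon makes that attachment, and the fluorine sits further off, two ring carbons along from it. In the ethyl member a methylene carbon makes the attachment.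

One definition serves both members: right-hand side less left-hand side, taken between the separate, relaxed molecules of the two sides; what is compared throughout is the electronic reaction energy in the gas phase; the four numbers rest on the structures optimised at B3LYP-D3(BJ)/def2-SVP; which member has the lower, that is the more negative, reaction energy is said only for differences above 1.0 kcal/mol.

Taken at B3LYP/def2-SVP, the reaction energy is -72.7 kcal/mol in the 3-fluorophenyl member's case and -74.6 kcal/mol in the ethyl member's: a difference of 1.9 kcal/mol, and the ethyl member lies lower.

The 3-fluorophenyl member has a reaction energy of -80.5 kcal/mol at B3LYP-D3(BJ)/def2-SVP, the ethyl member one of -81.5 kcal/mol; with a difference of 1.0 kcal/mol no lower member is named.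

On paper, the ethyl member's reaction forwards and the 3-fluorophenyl member's backwards add up to an exchange, whose energy is the ethyl member's reaction energy less the 3-fluorophenyl member's.

Putting B3LYP-D3(BJ)/def2-SVP in place of B3LYP/def2-SVP shifts the 3-fluorophenyl member's reaction energy by -7.8 kcal/mol and the ethyl member's by -6.9 kcal/mol; the difference reads -1.9 kcal/mol at B3LYP/def2-SVP and -1.0 kcal/mol at B3LYP-D3(BJ)/def2-SVP and so changes by 0.9 kcal/mol.

From 172 reactions of this class 245 pairs were formed and counted: signs aside, the median is 6.4 kcal/mol for a reaction energy's shift and 0.4 kcal/mol for a difference's change, and 0.9 kcal/mol bounds the change in eight pairs out of ten; of 162 pairs with a lower member at B3LYP/def2-SVP, that member is still the lower at B3LYP-D3(BJ)/def2-SVP in 144, the other one in none, and the call is too close in 18; this pair was itself counted for the class.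

For one more pair from the class, estimate the difference at B3LYP-D3(BJ)/def2-SVP by the one at B3LYP/def2-SVP; eight times out of ten the two lie within 0.9 kcal/mol; in 144 of the 162 ranked pairs the lower member stays the same; for a single reaction energy the median shift is 6.4 kcal/mol: at least twice a difference's 0.4 kcal/mol; the 0.9 kcal/mol reflects how the differences scatter, not how accurate either level is.

This pair: a change of 0.9 kcal/mol in the difference, within the 0.9 kcal/mol that covers eight pairs in ten; and a ranking is possible at B3LYP/def2-SVP (the ethyl member lower) but not at B3LYP-D3(BJ)/def2-SVP.

How often such an estimate holds was counted on some computed cases of the class; for further cases it may hold less often.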